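In the reaction `C[C:7]1=[CH:11][CH2:6][C:8](c2cccc(C#N)c2)=[CH:9][CH2:10]1>>C[c:7]1[cH:11][cH:6][c:8](-c2cccc(C#N)c2)[cH:9][cH:10]1.[H][H]`, a methyl group stands on C7 and a cyanophenyl group on C8. C7 is bonded to C10, and C8 is bonded to C6. The two ring carbons C6 and C10 carry hydrogen atoms and no other substituent, and the cyano group stands on the second ring. The drawn double bonds of the reactant are C11-C7 and C9-C8. H6-H10 forms, while H6-C6 and C10-H10 break. In the new arene ring, C6-C11 and C10-C9 gain double-bond character.

The step drawn here, read from left to right, is a loss of dihydrogen from a cyclohexa-1,4-diene to an arene.

From these structures the forecaster pictured a single transition state for the loss of both hydrogens. The forecaster reasoned that H6-C6 and C10-H10 would have to be substantially broken before H6-H10 and the new ring repaid the cost. The forecaster judged that the methyl and aryl groups would have little effect on the barrier since neither stood on a carbon losing hydrogen. The forecaster mistakenly argued that the bond gained between the hydrogens and the two bonds lost to carbon would roughly cancel, when in fact an H-H bond is worth much less than two C-H bonds. It expected the new arene ring to supply the driving force. The aryl group should add a small extra gain through conjugation with that ring. The step should therefore end mildly downhill.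

The first number needed is the height of the climb, and what follows is electronic energy at ωB97M-V/def2-TZVP on geometries from B3LYP-D3(BJ)/def2-SVP in the gas phase wherever nothing else is named, with each barrier counted from the minimum at the reactant end of the path. The calculation arrives at a barrier in electronic energy above the minimum at the reactant end of the path at ωB97M-V/def2-TZVP//B3LYP-D3(BJ)/def2-SVP in the gas phase that comes to 50.1 kcal/mol. The blind forecast of 46.0 kcal/mol for the barrier in electronic energy above the minimum at the reactant end of the path at ωB97M-V/def2-TZVP//B3LYP-D3(BJ)/def2-SVP in the gas phase was 4.1 kcal/mol too low.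

The same saddle point can also be read with other functionals and basis sets. With the saddle point and the minima on both sides kept as optimised at B3LYP-D3(BJ)/def2-SVP, the barrier in electronic energy above the minimum at the reactant end of the path in the gas phase comes to 46.5 kcal/mol at B3LYP-D3(BJ)/def2-SVP, 46.8 kcal/mol at B3LYP-D3(BJ)/def2-TZVP, 46.6 kcal/mol at PBE0-D3(BJ)/def2-SVP, 51.5 kcal/mol at ωB97X-D/def2-SVP and 50.1 kcal/mol at ωB97M-V/def2-TZVP. As to the basis set, in electronic energy in the gas phase, the change from B3LYP-D3(BJ)/def2-SVP to B3LYP-D3(BJ)/def2-TZVP//B3LYP-D3(BJ)/def2-SVP moves the barrier, counted from the minimum at the reactant end of the path, by 0.3 kcal/mol, which counts as about the same. With a change of functional, in electronic energy in the gas phase, the change from B3LYP-D3(BJ)/def2-SVP to PBE0-D3(BJ)/def2-SVP//B3LYP-D3(BJ)/def2-SVP moves the barrier, counted from the minimum at the reactant end of the path, by 0.1 kcal/mol, which counts as about the same. In electronic energy in the gas phase, the change from B3LYP-D3(BJ)/def2-SVP to ωB97X-D/def2-SVP//B3LYP-D3(BJ)/def2-SVP raises the barrier, counted from the minimum at the reactant end of the path, by 5.0 kcal/mol.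

That leaves the question of where the step leads. The step carries a 0.9 kcal/mol reaction energy in electronic energy between the minima at the two ends of the path at ωB97M-V/def2-TZVP//B3LYP-D3(BJ)/def2-SVP in the gas phase. The calculation adds a -1.5 kcal/mol reaction energy in electronic energy between the minima at the two ends of the path at B3LYP-D3(BJ)/def2-SVP in the gas phase. The blind forecast of -4.0 kcal/mol for the reaction energy in electronic energy between the minima at the two ends of the path at ωB97M-V/def2-TZVP//B3LYP-D3(BJ)/def2-SVP in the gas phase was 4.9 kcal/mol too low.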